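Look first at what sits on the reacting atoms. In the diene `[CH2:1]=[CH:9][C:7](=[CH2:4])C` a methyl group stands on C7, next to the methylene end C4, while C1 is the other methylene end, joined to C9. In the alkene `[CH2:5]=[C:6](Br)C(=O)OC` C6 bears both a bromine and a methyl ester group, and C5 is a plain methylene. Which bonds must change? C1-C5 forms and C4-C6 forms, and a six-membered ring results: `COC(=O)[C@]1(Br)CCC=C(C)C1`. At the saddle point the reacting atoms form a ring of six atoms, in the endo shape with the ester's carbonyl group s-cis to the C5-C6 double bond.

How high would you put the climb with no computer at hand? The forecaster reasoned that ester and bromine both pull electron density from the alkene, so that it should pair well with a methyl-bearing diene. It expected the bromine on C6 to hamper the closing of the bond there, so the barrier should lie a little above that of a plain acrylate. For the reaction energy, the forecaster argued that two pi bonds would be traded for two sigma bonds. It expected the quaternary carbon and the ester's lost conjugation to trim the release slightly.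

Now the convention: barriers are counted from the separated molecules; unless something else is named they are given in electronic energy, in the gas phase, at ωB97M-V/def2-TZVP//B3LYP-D3(BJ)/def2-SVP. For this saddle point the calculation finds a barrier in electronic energy above the separated molecules at ωB97M-V/def2-TZVP//B3LYP-D3(BJ)/def2-SVP in the gas phase that comes to 16.4 kcal/mol. On the climb, the blind forecast of 16.5 kcal/mol for the barrier in electronic energy above the separated molecules at ωB97M-V/def2-TZVP//B3LYP-D3(BJ)/def2-SVP in the gas phase was 0.1 kcal/mol too high, which counts as a hit. The whole step comes with a reaction energy in electronic energy between the separate, relaxed molecules of the two sides at ωB97M-V/def2-TZVP//B3LYP-D3(BJ)/def2-SVP in the gas phase that comes to -51.1 kcal/mol. The blind forecast of -38.0 kcal/mol for the reaction energy in electronic energy between the separate, relaxed molecules of the two sides at ωB97M-V/def2-TZVP//B3LYP-D3(BJ)/def2-SVP in the gas phase was 13.1 kcal/mol too high.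

From where else can you count? The two partners form a complex, and starting there you get a barrier in electronic energy above the complex of the two partners at ωB97M-V/def2-TZVP//B3LYP-D3(BJ)/def2-SVP in the gas phase that comes to 18.8 kcal/mol.

What do other levels make of the same geometries? Set side by side, on the geometries optimised at B3LYP-D3(BJ)/def2-SVP, the saddle point's and those of the minima on both sides, the barrier in electronic energy above the separated molecules in the gas phase comes to 8.8 kcal/mol at B3LYP-D3(BJ)/def2-SVP, 19.5 kcal/mol at B3LYP/6-31G(d), 11.8 kcal/mol at M06-2X/6-31G(d) and 16.4 kcal/mol at ωB97M-V/def2-TZVP. Against the geometry's own level, in electronic energy in the gas phase, the change from B3LYP-D3(BJ)/def2-SVP to B3LYP/6-31G(d)//B3LYP-D3(BJ)/def2-SVP raises the barrier, counted from the separated molecules, by 10.7 kcal/mol. Likewise, in electronic energy in the gas phase, the change from B3LYP-D3(BJ)/def2-SVP to M06-2X/6-31G(d)//B3LYP-D3(BJ)/def2-SVP raises the barrier, counted from the separated molecules, by 3.1 kcal/mol.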